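`O=[c:6]1[o:1][n:3][c:8](-[c:5]2cccc(Cc3ccccc3)c2)[o:4]1`

A: Start with the aryl ring of the reactant. Its carbon C5 is bonded to C8, and a benzyl group sits on that same ring, meta to C5.

B: And the other ring, the one that carries C8?

A: It has five members: two carbons, two oxygens and one nitrogen. Going round it, C6 is bonded to O1, O1 to N3, N3 to C8, C8 to O4, and O4 to C6. C6 also carries a carbonyl oxygen outside the ring, and C8 carries the aryl group through C5.

B: Write out the step as drawn.

A: The reaction is `O=[c:6]1[o:1][n:3][c:8](-[c:5]2cccc(Cc3ccccc3)c2)[o:4]1>>O=[C:6]=[O:1].c1ccc(Cc2ccc[c:5]([N:3]=[C:8]=[O:4])c2)cc1`.

B: Take the small product first. Which atoms of the ring end up in it?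

A: C6, O1 and the carbonyl oxygen, as carbon dioxide. For that, N3-O1 breaks, C6-O4 breaks, and O1-C6 rises to a double bond.

B: And what remains of the ring?

A: N3, C8 and O4, now an open chain on the aryl group. Here C5-C8 breaks, C5-N3 forms, and C8-O4 rises to a double bond. The product is an aryl isocyanate, with N3 bearing the aryl group and C8 bonded to N3 and O4 alone.

B: The aryl group has changed its partner, from C8 to N3, and N3 has traded O1 for C5. That makes one bond formed and three broken, with two molecules coming from one.

A: Yes, and the benzyl group stays as drawn on both sides, meta to C5.

B: How high is the climb for this step?

A: Energies are electronic, at B3LYP-D3(BJ)/def2-SVP; the barrier is counted from the minimum at the reactant end of the path; each number in a solvent rests on single points at the gas-phase geometries and is set against the gas phase; 0.5 kcal/mol or less counts as about the same.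

A: The calculation gives this step a barrier of 42.0 kcal/mol in the gas phase.

B: In the conductor-like model acetonitrile lowers the barrier by 0.8 kcal/mol and toluene lowers it by 0.4 kcal/mol: the second counts as about the same as in the gas phase.

A: In SMD acetonitrile lowers the barrier by 0.9 kcal/mol and toluene lowers it by 0.4 kcal/mol: the second counts as about the same as in the gas phase.

B: For each solvent the two continuum models, the conductor-like one and SMD, give barriers within 0.5 kcal/mol of each other.

A: Charges are IAO charges.

B: The labelled atoms are the ring atoms O1, N3, O4, C6 and C8 and the aryl carbon C5; at them C5-N3 forms, C5-C8, N3-O1 and C6-O4 break, and C8-O4 and O1-C6 rise to double bonds.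

A: At the transition state the labelled atoms bear 0.36 e more charge, signs aside, than at the reactant end of the path.

B: Take 100 steps computed alike whose labelled atoms bear over 0.10 e more charge, signs aside, at the transition state: acetonitrile in the conductor-like model lowers the barrier in 62 of them, leaves it about the same in 21 and raises it in 17; this step is among the 62 with the lower barrier; in SMD acetonitrile lowers this step's barrier.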